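Which bonds have to be made and broken, named by their atom labels, in `C[C@H:5]([CH:6]=[O:3])[CH2:4][OH:8]>>C/[CH:5]=[CH:6]/[OH:3].[O:8]=[CH2:4]`? A class here gathers steps in which the same bonds change; in this step a hydrogen-oxygen bond forms, a carbon-carbon bond breaks, a hydrogen-oxygen bond breaks, a carbon-carbon single bond becomes a double bond, a carbon-oxygen single bond becomes a double bond and a carbon-oxygen double bond becomes a single bond; its fellow members are steps that start from one molecule, from two public data sets, recomputed here. Of a structure only the changing bonds, and which of them have an atom in common, decide on membership; 10 non-hydrogen atoms is the largest member's size.

What is the starting molecule? It is an open-chain hydroxy aldehyde. C5 is its one stereocentre and carries a methyl group, a hydrogen, the aldehyde carbon C6 and the methylene carbon C4. C6 bears a hydrogen and the double bond to O3. C4 bears two hydrogens and the hydroxyl oxygen O8, and O8 bears H8.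

Where does each change fall? H8 is bonded to O8 on the left of the arrow and to O3 on the right: O8-H8 breaks and O3-H8 forms. C5-C4 breaks, which parts the chain between the stereocentre and the methylene carbon. C4-O8 rises to a double bond. C5-C6 rises to a double bond, and C6-O3 drops to a single bond.

Which atoms take part? At the saddle point the reacting atoms O3, C6, C5, C4, O8 and H8 form a ring of six atoms.

What comes out? One molecule gives two. C4 and O8 make up formaldehyde. The other product is an enol, and the stereocentre at C5 is lost. C5 now bears the methyl group, a hydrogen and the new double bond to C6. C6 bears a hydrogen and the hydroxyl group, drawn trans to the methyl group across that double bond.

The two barriers told here count from the minimum at the reactant end of the path; in this class one molecule passes through the saddle point; all at B3LYP-D3(BJ)/def2-SVP, geometries and harmonic frequencies too, as an ideal gas at 298.15 K and 1 atm. Three terms lead from the electronic barrier to the free energy of activation: zero-point energy, thermal enthalpy, and minus the temperature times the entropy, each as a change. A correction of -3.6 kcal/mol leads from this step's barrier of 33.7 kcal/mol in electronic energy to 30.1 kcal/mol in free energy. In the 31 steps counted for this class the median correction is -3.6 kcal/mol, four in five from -4.3 kcal/mol to -1.4 kcal/mol; this step's correction lies inside that range. With only the electronic barrier of a further step in hand: take off 3.6 kcal/mol, keep 2.2 kcal/mol as margin; at least four of five counted steps lay inside. For this step the median correction gives 30.1 kcal/mol, the computed barrier 30.1 kcal/mol: a gap of 0.0 kcal/mol, inside the margin.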